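I start where the forecaster started. It saw the structures, the bonds that change, the level and the medium. It saw no number of the calculation. So I read the drawing the same way, and I take one thing at a time.

The step as drawn is `C=C/[CH:9]=[N+:7](/C)[CH2-:8].C[C:6]#[C:3]CO>>C=C[C@@H:9]1[N:7](C)[CH2:8][C:6](C)=[C:3]1CO`. 

As drawn, from left to right, this step is a 1,3-dipolar cycloaddition of an azomethine ylide to an alkyne.

Partner A is `C=C/[CH:9]=[N+:7](\[CH2-:8])C`, which bears N7, C8 and C9, and partner B is `C[C:6]#[C:3]CO`, which bears C3 and C6.

I read partner A along its chain. N7 carries a methyl group and the formal plus charge. C8 is a methylene end and carries the formal minus charge. C9 is joined to N7 by a double bond and carries the vinyl group. Now partner B. C3 and C6 share a triple bond. C6 carries a methyl group, and C3 carries a hydroxymethyl group.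

What must happen? Two bonds must form: C9-C3 and C8-C6. The product `C=C[C@H:9]1[C:3](CO)=[C:6](C)[CH2:8][N:7]1C` has a five-membered ring of N7, C8, C6, C3 and C9. As drawn, C9-N7 drops to a single bond, and C3-C6 goes from a triple to a double bond. That is all the drawing gives me.

Now the forecast, in its own order. The forecaster reasoned that an unactivated alkyne should make the barrier higher than an electron-poor partner would. It argued that a very reactive dipole should pull the other way.

Next the lengths. The forecaster reasoned that the unsubstituted end C8 should hold much of the negative charge and bond tightly to C6. It expected the vinyl group on C9 to stabilise that end and to hinder it. The forecaster expected C9-C3 to be the longer of the two forming bonds. The forecaster expected a clear gap between the two lengths but no extreme one, since the alkyne should be only mildly polarized.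

Then the look of the transition state. The forecaster reasoned that turning a dipole and an alkyne into a ring with two new sigma bonds should release a great deal of energy. It concluded that the transition state should be early.

I turn to the calculation now, and I begin with the geometry. The optimised saddle point has C8-C6 at 2.33 Å at the transition state. The forecast of 2.25 Å for C8-C6 proved 0.08 Å too short, which counts as a hit. The same structure also shows C9-C3 at 2.60 Å. The forecast of 2.55 Å for C9-C3 proved 0.05 Å too short, which counts as a hit. For scale, I want the finished ring beside these. It has C8-C6 at 1.51 Å at the product end of the path and C9-C3 at 1.52 Å.

How high is the climb? I fix the terms for that: here the level is ωB97M-V/def2-TZVP//B3LYP-D3(BJ)/def2-SVP in the gas phase, energies are told in electronic energy and a barrier is measured from the complex of the two partners, save where something else is named. The step costs a barrier of 7.1 kcal/mol above the complex of the two partners, in electronic energy at ωB97M-V/def2-TZVP//B3LYP-D3(BJ)/def2-SVP in the gas phase. The blind forecast of 12.0 kcal/mol for the barrier in electronic energy above the complex of the two partners at ωB97M-V/def2-TZVP//B3LYP-D3(BJ)/def2-SVP in the gas phase proved 4.9 kcal/mol too high. Next comes a -75.0 kcal/mol reaction energy between the minima at the two ends of the path, in electronic energy at ωB97M-V/def2-TZVP//B3LYP-D3(BJ)/def2-SVP in the gas phase.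

What goes into the climb? Each partner must change shape to reach the saddle point. The electronic distortion energy of partner B at B3LYP-D3(BJ)/def2-SVP in the gas phase, 8.7 kcal/mol, is larger than that of partner A, 6.3 kcal/mol. Set against this stands an electronic interaction energy of -15.7 kcal/mol between the two distorted partners at the transition state at B3LYP-D3(BJ)/def2-SVP in the gas phase.

Now I look at the bonding inside the saddle point. For that, the bond orders are of Wiberg's kind, in the IAO basis and the charges are IAO charges, at B3LYP-D3(BJ)/def2-SVP. The two forming bonds show a bond order of 0.26 for C8-C6 at the transition state and a bond order of 0.17 for C9-C3. The bonds inside the partners show a bond order of 1.28 for C9-N7, a bond order of 2.52 for C3-C6 and a bond order of 1.32 for N7-C8.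

Does charge pass between the partners? Partner A has given up 0.12 e of charge at the transition state, and partner B has taken up 0.12 e of charge at the transition state.

How far have the new bonds come? C9-C3 stands at 16% of its change in bond order at the transition state. C8-C6 stands at 25% of its change in bond order. The two forming bonds have made 21% of their change in bond order on average. Beside these I note a synchronicity of 0.79 at the transition state. Along the path the bonds change in one stage.

One question remains: where on the path does this saddle point sit? The blind forecast that the transition state would be early holds: the saddle point is early.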